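Notes for later on this one. Start at the reactant end, with the two species as drawn, and write out the whole step: `C=C[O-:3].C[C:2](=[CH2:6])[C:1](C)=[O:8]>>C=C[O:3][CH2:6]/[C:2](C)=[C:1](/C)[O-:8]`. The left partner, `C=C[O-:3]`, has two carbons joined by a double bond, and O3 on one of them carries the formal negative charge. The other partner, `C[C:2](=[CH2:6])[C:1](C)=[O:8]`, is neutral. C6 is its methylene end, double-bonded to C2. C2 also carries a methyl group and a single bond to C1. C1 carries the second methyl group and a double bond to O8.

Now the right-hand side: `C=C[O:3][CH2:6]/[C:2](C)=[C:1](/C)[O-:8]`. O3 is bonded to C6, and the carbon-carbon double bond of the left partner is still drawn, so O3 now links that two-carbon unit to C6. C6 has two hydrogens on both sides of the arrow. C2 and C1 are joined by a double bond, each with its methyl group, and the formal negative charge stands on O8.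

The bookkeeping: O3-C6 forms. C6-C2 drops to a single bond, C2-C1 rises to a double bond, and C1-O8 drops to a single bond. O3-C6 is the one bond drawn as new; C6, C2, C1 and O8 stay linked in that order on both sides. As drawn, from left to right, this step is a conjugate addition to an unsaturated carbonyl compound.

Two conventions to keep straight from here on. Barriers are counted from the complex of the two partners; the geometries were optimised in that medium too; unless something else is named they are given in electronic energy, in a conductor-like polarizable continuum model of dimethyl sulfoxide, at B3LYP-D3(BJ)/ma-def2-SVP (with p functions on hydrogen). By bond order is meant the Wiberg bond order in the IAO basis, by charge the IAO charge.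

Watch O3 and C6, the two atoms that end up bonded. 2% into the stretch of the path in which the bonds change, the electronic energy at B3LYP-D3(BJ)/ma-def2-SVP (with p functions on hydrogen) in a conductor-like polarizable continuum model of dimethyl sulfoxide stands at 2.0 kcal/mol above the complex of the two partners; O3-C6 is 2.84 Å long (bond order 0.05).

At what point on the path is O3-C6 midway through its change? O3-C6 is half changed at 68% of the stretch of the path in which the bonds change.

Where does the transition state lie? The transition state comes at 73% of that stretch. Judged by how far the bond changes have come, the transition state is central. The path has a single stage.

How high is the barrier for this step? The calculation gives a barrier of 8.9 kcal/mol in electronic energy above the complex of the two partners at B3LYP-D3(BJ)/ma-def2-SVP (with p functions on hydrogen) in a conductor-like polarizable continuum model of dimethyl sulfoxide. Beside it stands a barrier of 9.7 kcal/mol in electronic energy above the complex of the two partners at ωB97M-V/def2-TZVP//B3LYP-D3(BJ)/ma-def2-SVP (with p functions on hydrogen) in a conductor-like polarizable continuum model of dimethyl sulfoxide.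

Back to the distance between O3 and C6. 74% into the stretch of the path in which the bonds change, the electronic energy at B3LYP-D3(BJ)/ma-def2-SVP (with p functions on hydrogen) in a conductor-like polarizable continuum model of dimethyl sulfoxide stands at 8.9 kcal/mol above the complex of the two partners; O3-C6 is 1.80 Å long (bond order 0.52).

The point at 74% of that stretch is not the path's end: its energy stands 3.5 kcal/mol above the minimum at the product end of the path. The calculation finds a reaction energy of 5.4 kcal/mol in electronic energy between the minima at the two ends of the path at B3LYP-D3(BJ)/ma-def2-SVP (with p functions on hydrogen) in a conductor-like polarizable continuum model of dimethyl sulfoxide.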